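`N[O:8][C:2](N)=O.C[CH:4]=[CH2:9]`

Two small molecules stand on the left of the drawing: in one, the oxygen O8 carries an amino group and is bonded to the carbonyl carbon C2, and in the other, propene, a methyl group sits on the alkene carbon C4, next to the methylene end C9. The reaction as drawn is `N[O:8][C:2](N)=O.C[CH:4]=[CH2:9]>>C[CH:4]([O:8]N)[CH2:9][C:2](N)=O`. The steps of one class all share one pattern of changing bonds between the same elements; in this step a carbon-carbon bond forms, a carbon-oxygen bond forms, a carbon-oxygen bond breaks and a carbon-carbon double bond becomes a single bond; the members are steps that start from two molecules, taken from a public data set and computed anew. In the steps of one class the same bonds change and the same ones share an atom; the members have at most 10 non-hydrogen atoms.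

Besides O8, the carbon C2 bears a doubly bonded oxygen and a second amino group, and it carries no hydrogen. The oxygen O8 is singly bonded on both sides, to C2 and to the nitrogen of its amino group. In propene, C4 bears one hydrogen and C9 bears two. Two bonds form and one breaks among these four atoms. C2-O8 breaks. C9-C2 forms, linking the carbonyl carbon to the methylene end of the alkene. C4-O8 forms, linking the oxygen to the alkene carbon that holds the methyl group. C4-C9 drops to a single bond. At the saddle point, the reacting atoms C2, O8, C4 and C9 form a ring of four atoms. The product is an open chain: C4 now bears an aminooxy group through O8, and C2 is now the carbonyl carbon of a primary amide, attached to C9.

B3LYP-D3(BJ)/def2-SVP for energies, geometries and harmonic frequencies alike, ideal gases at 298.15 K and 1 atm each; in this class two molecules meet at the saddle point, and barriers count from the separated molecules. The Gibbs free energy of activation is the electronic barrier plus the changes in zero-point energy and thermal enthalpy, plus the entropy term, which is minus the temperature times the change in entropy. +13.2 kcal/mol: that is the correction of this step, whose barrier is 51.7 kcal/mol in electronic energy and 64.9 kcal/mol in free energy. Taken alone the entropy term amounts to +13.8 kcal/mol; joining two freely moving molecules into one unit at the saddle point trades translation and rotation for vibration. 170 of this class's steps give a median correction of +12.6 kcal/mol; their middle four fifths span +9.8 kcal/mol to +14.2 kcal/mol; the step told here lies inside that range. On a further step of the class add 12.6 kcal/mol to the electronic barrier and keep a margin of 2.8 kcal/mol: that held in at least four of five counted steps. Here: 51.7 kcal/mol plus 12.6 kcal/mol makes 64.3 kcal/mol, against 64.9 kcal/mol computed: 0.6 kcal/mol apart, inside the margin.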